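`N#CC[N:9]=[N+:4]=[N-:2].COC(=O)C[C:6]#[CH:1]`

Take nothing on trust, beginning with the bookkeeping. Two bonds have to be made, N9-C6 and N2-C1, and the drawing marks no bond as broken. C6-C1, N9-N4 and N4-N2 remain bonds on both sides of the arrow, and each is drawn differently on the two sides. Here is the reaction as drawn: `N#CC[N:9]=[N+:4]=[N-:2].COC(=O)C[C:6]#[CH:1]>>COC(=O)C[c:6]1[n:9](CC#N)[n:4][n:2][cH:1]1`. As drawn, from left to right, this step is a 1,3-dipolar cycloaddition of an azide to an alkyne.

Check the atoms one by one. On the left, N9, N4 and N2 form a chain of three nitrogens; N4 carries the formal positive charge and N2 the formal negative one. N9 bears a methylene group, and that methylene bears the cyano group. In the other molecule, C6 and C1 are joined by a triple bond. C1 carries one hydrogen. C6 carries a methylene group that leads on to the methyl ester.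

On the right stands a five-membered ring. Going round it, one meets C6, N9, N4, N2, C1 and then C6 again. N9 and C6 are neighbours there, so the substituent of N9 and that of C6 stand on adjacent ring atoms. C1 keeps its hydrogen, and N4 and N2 carry no substituent.

Numbers mean nothing until their terms are fixed. The charges are IAO charges and the bond orders are of Wiberg's kind, in the IAO basis. What follows is electronic energy at B3LYP-D3(BJ)/def2-SVP in the gas phase, with each barrier counted from the complex of the two partners, wherever nothing else is named.

Take the pairs N9 with C6 and N2 with C1. How far apart do they stand at the opening of the stretch in which the bonds change? The point at 2% of the stretch of the path in which the bonds change has an electronic energy at B3LYP-D3(BJ)/def2-SVP in the gas phase of 12.3 kcal/mol above the complex of the two partners, with 2.50 Å for N9-C6 (bond order 0.07), 2.46 Å for N2-C1 (0.08).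

A sceptic next asks for the price of getting from one side of the arrow to the other. How high is the barrier? The calculation gives a 19.2 kcal/mol barrier in electronic energy above the complex of the two partners at B3LYP-D3(BJ)/def2-SVP in the gas phase. Beside it stands a 23.7 kcal/mol barrier in electronic energy above the complex of the two partners at ωB97M-V/def2-TZVP//B3LYP-D3(BJ)/def2-SVP in the gas phase.

Where does the transition state lie? At the transition state the two forming bonds stand, on average, at 22% of their change in bond order; under 40% counts as early and over 60% as late, so it is early; the per cent of the stretch measures something else, the place on the way.

An average is one number for two bonds. Back, then, to N9-C6 and N2-C1 by name. What lengths and bond orders do they have at a point further along? The point at 29% of the stretch of the path in which the bonds change has an electronic energy at B3LYP-D3(BJ)/def2-SVP in the gas phase of 19.2 kcal/mol above the complex of the two partners, with 2.25 Å for N9-C6 (bond order 0.25), 2.12 Å for N2-C1 (0.33). At 29% of that stretch the path is not yet at its end: the energy there lies 88.4 kcal/mol above the minimum at the product end of the path. The step as drawn has a reaction energy that comes to -69.2 kcal/mol in electronic energy between the minima at the two ends of the path at B3LYP-D3(BJ)/def2-SVP in the gas phase.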